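In `O=C(CNCC)N(C[CH:2]=[CH2:5])c1[c:7]c(OC)ccc1C(c1c2C=CC(C)(C)Oc2c(cc1)OC)=O>>O(c1[c:7]2c(N(C[C@@H:2]2[CH2:5])C(CNCC)=O)c(cc1)C(=O)c1c2c(OC(C)(C=C2)C)c(OC)cc1)C`, C2-C7 has to form, C5-C2 turns into a single bond, and no bond breaks. As drawn, the step is an attack of an aryl radical on an allyl group that closes a five-membered ring.

What sits on the reacting atoms? C7 carries the radical in the reactant. It is a ring carbon between the carbon bearing the amide nitrogen and the carbon bearing a methoxy group. C2 is the inner carbon of the allyl group, bonded to the methylene on that nitrogen, and C5 is the terminal methylene. In the product the radical stands on C5, and C2 is a ring member bonded to C5, C7 and that methylene.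

How long is the forming bond at the transition state, and what does the double bond look like there? The computation gives C2-C7 of length 2.31 Å in the transition state and a C5-C2 distance of 1.34 Å in the transition state. In the reactant, the double bond shows C5-C2 measuring 1.33 Å at the reactant end of the path. The product has a C2-C7 separation of 1.52 Å at the product end of the path and a C5-C2 distance of 1.48 Å at the product end of the path.

How high is the barrier for this ring closure, and where does the step finish? For the energies, barriers count from the path's first minimum, as gas-phase free energy (low modes treated after Grimme, 1 atm and 298 K). OrbMol v2 (a neural network potential) produced both geometries and energies. The ring closure has a barrier that comes to 1.8 kcal/mol. The whole step has a -34.8 kcal/mol reaction energy from the first minimum to the last. The path began from a single initial conformer. The potential mimics ωB97M-V in def2-TZVPD.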